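The discussion starts at the reactant end of the path, with two separate molecules, in the reaction `CC(=O)/[CH:8]=[N+:6](\C)[CH2-:9].CC(=O)N[CH:3]=[CH2:1]>>CC(=O)N[C@H:3]1[C@@H:8](C(C)=O)[N:6](C)[CH2:9][CH2:1]1`. As drawn, from left to right, this step is a 1,3-dipolar cycloaddition of an azomethine ylide to an alkene.

In the azomethine ylide `[CH2-:9]/[N+:6](C)=[CH:8]/C(C)=O`, C8 bears a hydrogen and a non-reacting carbonyl group and is doubly bonded to N6 as drawn. N6 bears a methyl group and the formal positive charge, and C9, a methylene end, bears the formal negative charge. In the alkene `[CH2:1]=[CH:3]NC(C)=O`, C3 bears the acetamido group through its nitrogen and is doubly bonded to C1, the other methylene end. Two bonds must form, C8-C3 and C9-C1, and C3-C1 and C8-N6 each drop to a single bond. The product `CC(=O)N[C@@H:3]1[CH2:1][CH2:9][N:6](C)[C@@H:8]1C(C)=O` contains a five-membered ring with one nitrogen in it. In that ring C3 keeps the acetamido group, C8 keeps the carbonyl group and N6 keeps the methyl group, while C3 and C8 are now stereocentres. The path followed here passes through an endo, s-cis transition state, the acetamido group being the reference group for endo, and s-cis meaning that the oxygen of the carbonyl group on C8 lies on the same side of its bond to C8 as the double bond between C8 and N6. The drawing alone leaves open how high the path climbs and in what sequence the bonds change.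

Here the level is B3LYP-D3(BJ)/def2-SVP in the gas phase, energies are told in electronic energy and a barrier is measured from the complex of the two partners, save where something else is named. By bond order is meant the Wiberg bond order in the IAO basis.

The atoms to follow along the path are C8 with C3, and C9 with C1. Once 25% of the stretch of the path in which the bonds change lies behind, the electronic energy at B3LYP-D3(BJ)/def2-SVP in the gas phase has come to 7.1 kcal/mol above the complex of the two partners; C8-C3 measures 2.84 Å (bond order 0.10), C9-C1 measures 2.33 Å (0.24).

Where does the transition state lie? The transition state comes at 35% of the stretch of the path in which the bonds change. How high is that point? It carries an 8.1 kcal/mol barrier above the complex of the two partners, in electronic energy at B3LYP-D3(BJ)/def2-SVP in the gas phase. Beside it stands an 11.8 kcal/mol barrier above the complex of the two partners, in electronic energy at ωB97M-V/def2-TZVP//B3LYP-D3(BJ)/def2-SVP in the gas phase. Is this transition state early or late? Early or late is judged here by the bond orders: on average the two forming bonds have come 30% of their way at the transition state (early under 40%, late over 60%), which makes it early; the place on the way, in per cent of the stretch, is a second measure.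

Do C8-C3 and C9-C1 change together or one after the other? Along the path C8-C3 lags behind C9-C1. In figures, C9-C1 reaches half of its change at 39% of the stretch of the path in which the bonds change, and C8-C3 reaches half of its change at 71% of that stretch. Along the path the bonds change in one stage.

C3 is the carbon that bears the acetamido group, and C8 is the carbon that bears the carbonyl group; the distance between these two atoms is the one to read at the next point. Once 77% of the stretch of the path in which the bonds change lies behind, the electronic energy at B3LYP-D3(BJ)/def2-SVP in the gas phase has come to 9.9 kcal/mol below the complex of the two partners; C8-C3 measures 2.21 Å (bond order 0.52), C9-C1 measures 1.59 Å (0.94).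

At 77% of that stretch the path is not yet at its end: the energy there lies 24.1 kcal/mol above the minimum at the product end of the path. The calculation gives a reaction energy that comes to -34.0 kcal/mol between the minima at the two ends of the path, in electronic energy at B3LYP-D3(BJ)/def2-SVP in the gas phase. For steps of this kind the more reliable ωB97M-V/def2-TZVP puts the reaction energy about 9 kcal/mol lower than B3LYP-D3(BJ)/def2-SVP does, which would make it about -43 kcal/mol for this step.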